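In `CS[C@@]1(C)C[C@H:1]2[CH:3]=[N:4][C@:7]1(C)[N:5]=[N:8]2>>CS[C@@]1(C)C[CH:1]=[CH:3][N:4]=[C:7]1C.[N:8]#[N:5]`, which bonds have to be made and broken, starting from C7-N5 and N8-C1?

As drawn, from left to right, this step is a retro-Diels-Alder loss of dinitrogen from the bridged adduct of an azine and an alkene or allene.

Take C7-N5 and N8-C1 as they stand on the left: both are lost, and they are the two single bonds that tie N5 and N8 into the reactant. No new bond joins two atoms that stand apart in the reactant. The reactant, `CS[C@@]1(C)C[C@H:1]2[CH:3]=[N:4][C@:7]1(C)[N:5]=[N:8]2`, is one bicyclic molecule with C1 and C7 as its bridgeheads and three two-atom bridges between them: C3 with N4, N8 with N5, and a methylene carbon with a quaternary carbon. On the right stand two molecules. One is dinitrogen, `[N:8]#[N:5]`, and N5-N8, a double bond in the reactant, is its triple bond. The other is `CS[C@@]1(C)C[CH:1]=[CH:3][N:4]=[C:7]1C`, a single six-membered ring holding C1, C3, N4 and C7. In that ring, C1-C3 rises to a double bond, C3-N4 drops to a single bond, and C7-N4 rises to a double bond. C7 carries a methyl group and C1 a hydrogen. C1 and C7 are stereocentres in the reactant. The one stereocentre of the ring product is the quaternary carbon next to C7, which bears a methyl group and a methylthio group.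

Geometries, harmonic frequencies and energies are all computed at B3LYP-D3(BJ)/def2-SVP in the gas phase; both reaction energies are taken between the separate, relaxed molecules of the two sides, the reactant side's energy being taken off the product side's; the class is one in which one molecule becomes two. This step's reaction energy is -34.6 kcal/mol in electronic energy and -38.5 kcal/mol with zero-point energy: a correction of -3.9 kcal/mol. Every vibration keeps some energy even at absolute zero, its zero-point energy; two molecules made from one have fewer vibrations together than the one had. Across all classes, over 8,144 computed steps in which one molecule becomes two (none larger than 24 non-hydrogen atoms), -3.8 kcal/mol is the median correction, and from -5.0 kcal/mol to -2.4 kcal/mol lie four in five; for any such step of a class not counted here: take 3.8 kcal/mol off its electronic reaction energy; margin 1.4 kcal/mol. Set apart as this class, 538 counted steps show a median correction of -4.1 kcal/mol, with -4.4 kcal/mol to -3.8 kcal/mol for four in five; this step lies inside that range. To estimate the reaction energy with zero-point energy of a further step of this class, take 4.1 kcal/mol off its electronic reaction energy and allow 0.3 kcal/mol, as far as that range reaches from the median; a margin here is on the correction alone, not on the reaction energy's own accuracy. Worked on this step, the rule by the count of molecules gives -38.4 kcal/mol; computed: -38.5 kcal/mol; 0.1 kcal/mol apart, inside the count's margin of 1.4 kcal/mol. With the class known, -34.6 kcal/mol less 4.1 kcal/mol comes to -38.7 kcal/mol, which leaves 0.2 kcal/mol to the computed -38.5 kcal/mol, inside the class's margin of 0.3 kcal/mol; here the coarser rule comes nearer.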